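Look at the starting molecule, `Clc1ccccc1[C@@H:9]([O:3][CH:5]=[CH2:8])[CH:6]=[CH2:1]`, and read off what sits where. C9 is the carbon in the middle of things: it carries the chlorophenyl ring, the ether oxygen O3 and the vinyl group made of C6 and C1. On the other side of O3 you find a second vinyl group, C5 and C8. So two terminal methylene carbons, C1 and C8, lie at the two ends of a chain that runs C1, C6, C9, O3, C5, C8.

What has to happen to reach `Clc1ccccc1/[CH:9]=[CH:6]\[CH2:1][CH2:8][CH:5]=[O:3]`? One new bond, C8-C1, forms. One bond, O3-C9, breaks. The rest is a shuffle of double bonds along the chain. C5-O3 rises to a double bond, which gives the aldehyde. C9-C6 rises to a double bond next to the aryl ring. C8-C5 drops to a single bond. C6-C1 drops to a single bond. At the saddle point the reacting atoms form a ring of six atoms, and its shape is a chair.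

Where do the structures come from? The saddle point and the minima on both sides were optimised at B3LYP-D3(BJ)/def2-SVP, and every other level here is a single point on those structures. Before any energy you need the convention: unless something else is named, an energy here is an electronic energy at B3LYP-D3(BJ)/def2-SVP in the gas phase, and a barrier is counted from the reactant at its lowest located minimum.

Now the questions. How much does the barrier of this one step depend on the level you name with it? Which way does each change of level take it?

Take the shifts level by level, keeping the same family to begin with and changing only the basis set. For the Pople basis, set against B3LYP-D3(BJ)/def2-SVP, B3LYP-D3(BJ)/6-31G(d)//B3LYP-D3(BJ)/def2-SVP lowers the barrier, counted from the reactant at its lowest located minimum, by 2.3 kcal/mol, both in electronic energy in the gas phase. For the triple-zeta basis, set against B3LYP-D3(BJ)/def2-SVP, B3LYP-D3(BJ)/def2-TZVP//B3LYP-D3(BJ)/def2-SVP moves the barrier, counted from the reactant at its lowest located minimum, by 0.9 kcal/mol, which counts as about the same, both in electronic energy in the gas phase.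

And what about the two remaining levels? Set against B3LYP-D3(BJ)/def2-SVP, M06-2X/6-311+G(d,p)//B3LYP-D3(BJ)/def2-SVP raises the barrier, counted from the reactant at its lowest located minimum, by 6.4 kcal/mol, both in electronic energy in the gas phase. Then the last one: set against B3LYP-D3(BJ)/def2-SVP, ωB97X-D/def2-TZVP//B3LYP-D3(BJ)/def2-SVP raises the barrier, counted from the reactant at its lowest located minimum, by 6.5 kcal/mol, both in electronic energy in the gas phase.

With the shifts in hand, you can look at the barriers themselves, in the same order of levels: keeping the structures of the saddle point and of the minima on both sides as B3LYP-D3(BJ)/def2-SVP gave them, the barrier in electronic energy above the reactant at its lowest located minimum in the gas phase is 29.6 kcal/mol at B3LYP-D3(BJ)/def2-SVP, 27.3 kcal/mol at B3LYP-D3(BJ)/6-31G(d), 28.7 kcal/mol at B3LYP-D3(BJ)/def2-TZVP, 36.0 kcal/mol at M06-2X/6-311+G(d,p) and 36.1 kcal/mol at ωB97X-D/def2-TZVP.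

How does the product side stand against the reactant side? At the geometry's own level the calculation finds a reaction energy in electronic energy between the separate, relaxed molecules of the two sides at B3LYP-D3(BJ)/def2-SVP in the gas phase that comes to -19.4 kcal/mol. With the Pople basis you get a reaction energy in electronic energy between the separate, relaxed molecules of the two sides at B3LYP-D3(BJ)/6-31G(d)//B3LYP-D3(BJ)/def2-SVP in the gas phase that comes to -20.6 kcal/mol. The triple-zeta single point has a reaction energy in electronic energy between the separate, relaxed molecules of the two sides at B3LYP-D3(BJ)/def2-TZVP//B3LYP-D3(BJ)/def2-SVP in the gas phase that comes to -18.4 kcal/mol. Next comes a reaction energy in electronic energy between the separate, relaxed molecules of the two sides at M06-2X/6-311+G(d,p)//B3LYP-D3(BJ)/def2-SVP in the gas phase that comes to -16.9 kcal/mol. The last level yields a reaction energy in electronic energy between the separate, relaxed molecules of the two sides at ωB97X-D/def2-TZVP//B3LYP-D3(BJ)/def2-SVP in the gas phase that comes to -19.8 kcal/mol.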